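In `FC(F)c1cccc[c:3]1[N+:6]#[C-:5]>>FC(F)c1cccc[c:3]1[C:5]#[N:6]`, two groups stand on neighbouring carbons of a benzene ring: an isocyano group on the labelled ring carbon C3, and a difluoromethyl group on the ring carbon next to it. The step drawn here, read from left to right, is a rearrangement of an isocyanide to a nitrile.

The reactant is a disubstituted benzene in which four ring carbons carry a hydrogen each. The isocyano group is attached to C3 through its nitrogen, N6. That nitrogen bears the formal positive charge and is joined by a triple bond to C5, the terminal carbon of the group. C5 bears the formal negative charge and has N6 as its sole neighbour. The two formal charges lie on adjacent atoms and cancel, and the molecule as a whole is neutral. The carbon of the difluoromethyl group carries two fluorine atoms and one hydrogen, and none of these atoms bears a label. On its other side, C3 has a ring carbon that carries a hydrogen.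

Two bonds change. C3-N6 breaks and C3-C5 forms. The triple bond between C5 and N6 is drawn on both sides of the arrow, and the difluoromethyl group and the remaining ring atoms are drawn unchanged. What is new in the product, `[N:6]#[C:5][c:3]1ccccc1C(F)F`, is the bond from C3 to C5: C3 now bears a cyano group, C5 has C3 and N6 as its neighbours, N6 is the terminal atom, and neither atom carries a formal charge.

Geometries from B3LYP-D3(BJ)/def2-SVP; on them electronic energies in the gas phase, barriers from the reactant at its lowest located minimum. This step's barrier is 41.8 kcal/mol at B3LYP-D3(BJ)/def2-SVP and 39.3 kcal/mol at B3LYP-D3(BJ)/def2-TZVP: it moves by -2.5 kcal/mol. Over 192 steps of the class, computed alike, that change has a median of -2.8 kcal/mol; its middle eight tenths run from -3.4 kcal/mol to -2.5 kcal/mol: this step lies at the upper edge of that span. Add the class's median to a barrier at B3LYP-D3(BJ)/def2-SVP: in eight of ten or more of these steps the sum lay within 0.6 kcal/mol of the barrier at B3LYP-D3(BJ)/def2-TZVP; on a next step of the class allow for as much. Tried on this step: 39.0 kcal/mol expected, 39.3 kcal/mol found at B3LYP-D3(BJ)/def2-TZVP: off by 0.3 kcal/mol, inside the allowance.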